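`CC(=O)CC[C:1](C)([CH3:9])[Se@@:6](C)=[O:4]`

The bonds to make and break are H9-O4, H9-C9 and C1-Se6, in `CC(=O)CC[C:1](C)([CH3:9])[Se@@:6](C)=[O:4]>>CC(=O)CC[C:1](C)=[CH2:9].C[Se:6][OH:4]`. As drawn, from left to right, this step is a selenoxide syn elimination. The reactant is a methyl ketone whose chain runs through two methylene carbons to C1, a quaternary carbon. C1 carries Se6, a methyl group and C9, a second methyl carbon, which holds H9 among its three hydrogens. Se6 bears C1, a methyl group and the doubly bonded O4, and it is drawn as a stereocentre. Note to self: the hydrogen that moves starts on C9, next to C1, and its new partner is O4, on the selenium. H9-C9 breaks and H9-O4 forms. C1-Se6 breaks in the same step, and C9-C1 rises to a double bond. New in the ketone product `[CH2:9]=[C:1](C)CCC(C)=O` is that double bond: C9 is now a terminal methylene, and C1 bears just a methyl group and the chain besides. In the other product, `C[Se:6][OH:4]`, Se6 bears its methyl group and singly bonded O4, and O4 carries the former H9. Geometries from B3LYP-D3(BJ)/def2-SVP; on them electronic energies in the gas phase, barriers from the reactant at its lowest located minimum. This step's barrier reads 27.8 kcal/mol at M06-2X/def2-TZVP and 28.1 kcal/mol at ωB97M-V/def2-TZVP, a move by +0.3 kcal/mol. The median move among 151 steps of its class computed alike is +0.7 kcal/mol; the middle eight tenths reach from +0.4 kcal/mol to +1.1 kcal/mol: this step lies under the lower end of that span. The ωB97M-V/def2-TZVP barrier of a next step computed alike is estimated from its M06-2X/def2-TZVP barrier by adding the class's median, and 0.4 kcal/mol is the allowance: in the class itself that held for eight of ten or more of the steps. If nothing is added, this step's barrier at M06-2X/def2-TZVP is 0.3 kcal/mol off the one at ωB97M-V/def2-TZVP; the class's median added gives a sum of 28.5 kcal/mol, 0.4 kcal/mol away: within the allowance; on this step the median added makes the miss larger, not smaller; the allowance is the longer of the span's two sides from the median, so a step beyond the end nearer the median can still lie within the allowance. This step does not belong to the 151 steps counted.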